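Reacting atoms first, and what sits on them as drawn: `C/[N+:2]([O-:4])=[CH:1]/C#N.C/[CH:7]=[N:9]/c1ccccc1>>C[N:2]1[O:4][N:9](c2ccccc2)[C@@H:7](C)[C@H:1]1C#N`. On the nitrone, C1 carries a cyano group and one hydrogen and is doubly bonded to N2. N2 carries a methyl group and the formal positive charge, and O4 is the terminal oxygen on N2 with the formal negative charge. On the imine, C7 carries a methyl group and one hydrogen and is doubly bonded to N9, and N9 carries a phenyl group. The step drawn here, read from left to right, is a 1,3-dipolar cycloaddition of a nitrone to an imine. This way round is one of two ways in which these two partners could add; calculation alone does not settle which way such partners take in an experiment.

Pair up the ends, then. The nitrone's carbon end, C1, goes to the imine's carbon, C7, and the nitrone's oxygen end, O4, goes to the imine's nitrogen, N9. Two bonds form: C1-C7 and O4-N9. Both drawn double bonds are used up: C1-N2 drops to a single bond, and C7-N9 drops to a single bond. At the saddle point the reacting atoms form a ring of five atoms, and the arrangement is exo.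

New in the product is a neutral five-membered ring, with the formal charges of the nitrone gone. O4 now sits between two nitrogens, N2 and N9, each of which has three single bonds. C1 and C7 each have four single bonds now, to four different neighbours, which makes both of them stereocentres: the cyano group is on C1 and the methyl group is on C7.

One level throughout, B3LYP-D3(BJ)/def2-SVP, geometries and harmonic frequencies included; 298.15 K, ideal gases at 1 atm each; in this class two molecules meet at the saddle point; each barrier is taken from the separated molecules. The Gibbs free energy of activation is the electronic barrier plus the changes in zero-point energy and thermal enthalpy, plus the entropy term, which is minus the temperature times the change in entropy. +14.8 kcal/mol: that is the correction of this step, whose barrier is 22.9 kcal/mol in electronic energy and 37.7 kcal/mol in free energy. At the saddle point the two partners travel and tumble as one body; the free motion that is lost shows in the entropy term, +14.0 kcal/mol by itself. 65 steps counted for the class: a median correction of +15.0 kcal/mol, four in five between +14.4 kcal/mol and +15.8 kcal/mol; this step's correction lies inside that range. A margin of 0.8 kcal/mol around the electronic barrier plus 15.0 kcal/mol took in at least four in five of these steps: keep it for a further step. On this step the rule predicts 37.9 kcal/mol, the calculation finds 37.7 kcal/mol, 0.2 kcal/mol away, inside the margin.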